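The question is which bonds change in `CC(C)(C)[C:6](=[CH2:4])[CH-:1][N+:5](C)=[CH2:2]>>CC(C)(C)[C:6]1=[CH:1][N:5](C)[CH2:2][CH2:4]1` and how high the barrier of this step stands. A tert-butyl group sits on C6, next to both C1 and C4, and a methyl group sits on N5, next to both C1 and C2. C1 carries one hydrogen and the formal negative charge, and N5 carries the formal positive charge. C2 and C4 are methylene ends with two hydrogens each: C2 is doubly bonded to N5, and C4 is doubly bonded to C6. The five atoms C2, N5, C1, C6 and C4 make up an open chain, and its two ends are those methylene carbons. The molecule as a whole is neutral. The step drawn here, read from left to right, is a 1,5-electrocyclisation of a C-vinyl azomethine ylide. The two ends of the chain join: C2-C4 forms, the one new bond of the step, and no bond breaks as drawn. Three bonds change their order. C1-C6 rises to a double bond. N5-C2 drops to a single bond. C6-C4 drops to a single bond. No hydrogen changes its carbon in the drawing, and the tert-butyl and methyl groups stay on C6 and N5. New in `CC(C)(C)[C:6]1=[CH:1][N:5](C)[CH2:2][CH2:4]1` is a ring of five atoms, closed by C2-C4, and both formal charges are gone. C2 and C4 are now ring methylene groups bonded to each other, N5 is a neutral ring nitrogen with three single bonds, and C1, with its hydrogen, shares the one double bond of the ring with C6, which bears the tert-butyl group. Geometries from B3LYP-D3(BJ)/def2-SVP; on them electronic energies in the gas phase, barriers from the reactant at its lowest located minimum. Between B3LYP/def2-SVP and B3LYP-D3(BJ)/def2-SVP this step's barrier moves by -0.4 kcal/mol: from 10.3 kcal/mol to 9.9 kcal/mol. The class's own record, 93 steps computed alike: a median move of -0.5 kcal/mol, eight of ten from -1.0 kcal/mol to +0.1 kcal/mol: this step lies inside that span. A small median move, -0.5 kcal/mol: what counts on a next step of this class computed alike is the allowance, 0.6 kcal/mol around the barrier at B3LYP/def2-SVP with the median added: it held in eight of ten or more of these steps. This step's own sum, 9.8 kcal/mol, misses its barrier at B3LYP-D3(BJ)/def2-SVP by 0.1 kcal/mol: within the allowance; without the median added the miss is 0.4 kcal/mol; this step is one of the 93 steps counted.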